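Question: how does the barrier for the addition of `[CH:6]#[N+:8][NH-:5]` to `[CH2:7]=[CH:9]C1CCC1` come out when one set of optimised structures is evaluated at several levels of theory?

At the saddle point the reacting atoms form a ring of five atoms: N5, N8, C6, C7 and C9. Three of them come from `[CH:6]#[N+:8][NH-:5]`, where N5 carries the formal negative charge, N8 the formal positive charge, and C6 is the terminal carbon. The other two, C7 and C9, are the vinyl carbons of `C1CC([CH:9]=[CH2:7])C1`; C9 bears the cyclobutyl group and C7 is the methylene end. Two bonds form: C6-C7 is a new bond between the two terminal carbons, and N5-C9 is a new bond from the anionic nitrogen to the substituted carbon. Within the alkene, C7-C9 drops to a single bond. The triple bond drawn for C6-N8 is drawn as a double bond in the product `C1CC([C@@H:9]2[NH:5][N:8]=[CH:6][CH2:7]2)C1`, and both formal charges are gone. C9 becomes a stereocentre.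

The saddle point and the minima on both sides were optimised at B3LYP-D3(BJ)/def2-SVP in the gas phase; every other level is a single point on those structures. What is open is this: how high is the barrier at the geometry's own level, what does each of the other levels give, and which way and by how much does each one shift the number?

A convention comes in here: unless something else is named, an energy here is an electronic energy at B3LYP-D3(BJ)/def2-SVP in the gas phase, and a barrier is counted from the separated molecules.

For the barriers, with the saddle point and the minima on both sides kept as optimised at B3LYP-D3(BJ)/def2-SVP, the barrier in electronic energy above the separated molecules in the gas phase comes to 3.6 kcal/mol at B3LYP-D3(BJ)/def2-SVP, 5.9 kcal/mol at B3LYP-D3(BJ)/def2-TZVP, 6.4 kcal/mol at M06-2X/6-311+G(d,p), 3.2 kcal/mol at PBE0-D3(BJ)/def2-SVP and 6.3 kcal/mol at ωB97X-D/def2-SVP.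

The reaction energies take the same order of levels. The geometry's own level yields a reaction energy in electronic energy between the separate, relaxed molecules of the two sides at B3LYP-D3(BJ)/def2-SVP in the gas phase that comes to -64.3 kcal/mol. With the other basis set on the same functional there is a reaction energy in electronic energy between the separate, relaxed molecules of the two sides at B3LYP-D3(BJ)/def2-TZVP//B3LYP-D3(BJ)/def2-SVP in the gas phase that comes to -57.8 kcal/mol. Next comes a reaction energy in electronic energy between the separate, relaxed molecules of the two sides at M06-2X/6-311+G(d,p)//B3LYP-D3(BJ)/def2-SVP in the gas phase that comes to -69.2 kcal/mol. Then there is a reaction energy in electronic energy between the separate, relaxed molecules of the two sides at PBE0-D3(BJ)/def2-SVP//B3LYP-D3(BJ)/def2-SVP in the gas phase that comes to -73.7 kcal/mol. The remaining level has a reaction energy in electronic energy between the separate, relaxed molecules of the two sides at ωB97X-D/def2-SVP//B3LYP-D3(BJ)/def2-SVP in the gas phase that comes to -73.4 kcal/mol.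

Now the shifts of the barrier against the geometry's own level, in that order. In electronic energy in the gas phase, the change from B3LYP-D3(BJ)/def2-SVP to B3LYP-D3(BJ)/def2-TZVP//B3LYP-D3(BJ)/def2-SVP raises the barrier, counted from the separated molecules, by 2.4 kcal/mol. In electronic energy in the gas phase, the change from B3LYP-D3(BJ)/def2-SVP to M06-2X/6-311+G(d,p)//B3LYP-D3(BJ)/def2-SVP raises the barrier, counted from the separated molecules, by 2.8 kcal/mol. In electronic energy in the gas phase, the change from B3LYP-D3(BJ)/def2-SVP to PBE0-D3(BJ)/def2-SVP//B3LYP-D3(BJ)/def2-SVP moves the barrier, counted from the separated molecules, by 0.4 kcal/mol, which counts as about the same. In electronic energy in the gas phase, the change from B3LYP-D3(BJ)/def2-SVP to ωB97X-D/def2-SVP//B3LYP-D3(BJ)/def2-SVP raises the barrier, counted from the separated molecules, by 2.7 kcal/mol.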